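`COCC[CH2:5][N+:2]#[C-:4]`

How high is the climb when C5 moves from N2 over to C4, and how close can someone get from the structures alone?

Let us go slowly, and begin with what the forecaster could see: the reactant `[C-:4]#[N+:2][CH2:5]CCOC`, the product `COCCCC#N`, the two bonds that change, and the question being asked. It could see no number from the calculation at all: no energy, no length, no bond order.

Now read the drawings themselves. In the reactant, C5 is a methylene carbon at the end of a chain that carries an ether oxygen. C5 is joined to N2, and N2 is triple-bonded to C4, with a formal positive charge on N2 and a formal negative charge on C4. In the product, C5 is joined to C4, and C4 is triple-bonded to N2. So C5-C4 forms and C5-N2 breaks.

As drawn, from left to right, this step is a rearrangement of an isocyanide to a nitrile.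

Here is how the forecaster went on from there. The forecaster judged the ether oxygen too remote from C5 to act on it, and it thought the chain should behave like an ordinary primary alkyl group. It reasoned that the migrating carbon should have to move with the triple bond largely intact while one sigma bond should break and another form. It thought a primary carbon should migrate less readily than a group able to stabilise positive character. The forecaster then guessed a figure for the barrier from these thoughts.

For the geometry, the forecaster argued that a strongly exothermic step should lean toward the reactant. It expected the breaking C5-N2 bond to be stretched only moderately, and it expected the forming C5-C4 bond to be still long. The forecaster concluded that the transition state would be early.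

Now let us turn to the calculation. The saddle point it locates has a single imaginary frequency of 461i cm-1, and the path has a single stage.

Take the bond that breaks. The optimised structures give a C5-N2 distance of 1.42 Å at the reactant end of the path and a C5-N2 distance of 1.88 Å at the transition state. The forecast of 1.85 Å for C5-N2 came out 0.03 Å too short, which counts as a hit.

Next comes the bond that forms. The path ends with a C5-C4 distance of 1.47 Å at the product end of the path, and the saddle point carries a C5-C4 distance of 1.82 Å at the transition state. The forecast of 2.05 Å for C5-C4 came out 0.23 Å too long. Both bonds take part in the motion across the saddle: C5-C4 makes up 42% of the stretching of the two forming and breaking bonds in the imaginary mode, and C5-N2 makes up 58% of the stretching of the two forming and breaking bonds in the imaginary mode.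

To say how far each bond has come, we need one convention: bond orders are Wiberg bond orders in the IAO basis and charges are IAO charges, at B3LYP-D3(BJ)/def2-SVP. The saddle point then has a C5-C4 bond order of 0.54 at the transition state and a C5-N2 bond order of 0.44. C5-C4 has made 49% of its change in bond order, and C5-N2 has made 58% of its change in bond order. The two forming and breaking bonds have made 54% of their change in bond order on average. On the place of the saddle point along the path, the blind forecast that the transition state would be early does not hold: the transition state is central.

That leaves the energies, and here too we fix the convention: energies are given in enthalpy at PBE0-D3(BJ)/def2-TZVP//B3LYP-D3(BJ)/def2-SVP in the gas phase, unless something else is named, and a barrier is counted from the minimum at the reactant end of the path. The step as a whole comes with a -22.2 kcal/mol reaction energy in enthalpy between the minima at the two ends of the path at PBE0-D3(BJ)/def2-TZVP//B3LYP-D3(BJ)/def2-SVP in the gas phase. For the climb you asked about, the calculation gives a barrier in enthalpy above the minimum at the reactant end of the path at PBE0-D3(BJ)/def2-TZVP//B3LYP-D3(BJ)/def2-SVP in the gas phase that comes to 37.8 kcal/mol. The blind forecast of 38.0 kcal/mol for the barrier in enthalpy above the minimum at the reactant end of the path at PBE0-D3(BJ)/def2-TZVP//B3LYP-D3(BJ)/def2-SVP in the gas phase came out 0.2 kcal/mol too high, which counts as a hit.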